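Which bonds change, and between which labelled atoms, in `O=c1o[cH:7][c:2](Cl)[cH:8][cH:6]1.CS[C:5]#[CH:9]>>CS[C:5]1=[CH:9][C@@H:6]2C(=O)O[C@H:7]1[C:2](Cl)=[CH:8]2`? As drawn, from left to right, this step is a Diels-Alder reaction of a 2-pyrone with an alkyne. Two bonds have to be made, C6-C9 and C7-C5, and none has to be broken. The pyrone `O=c1[cH:6][cH:8][c:2](Cl)[cH:7]o1` supplies C6 and C7, the two ring carbons at the ends of its diene unit: C6 carries a hydrogen and is bonded to the carbonyl carbon, and C7 carries a hydrogen and is bonded to the ring oxygen. Between them lie C8, which carries a hydrogen, and C2, which carries the chlorine. The alkyne `[CH:9]#[C:5]SC` supplies C9, which carries a hydrogen, and C5, which carries the methylthio group through its sulfur. C9-C5 drops from a triple to a double bond. C8-C2 rises to a double bond, while C6-C8 and C2-C7 each drop to a single bond. The product `CS[C:5]1=[CH:9][C@H:6]2[CH:8]=[C:2](Cl)[C@@H:7]1OC2=O` holds a new six-membered carbon ring of C6, C9, C5, C7, C2 and C8. C6 and C7 are its two bridgeheads, each a stereocentre, and the carbonyl carbon and the ring oxygen span them as a lactone bridge. Barriers are heights above the separated molecules; all barriers rest on electronic energies from B3LYP-D3(BJ)/def2-SVP; no structure was relaxed in a solvent model: each such model acts on the gas-phase geometries as they are. In the gas phase this step's barrier is 15.0 kcal/mol; in a conductor-like polarizable continuum model of toluene it is 15.6 kcal/mol; that makes a shift of +0.6 kcal/mol. Looking at all 389 counted steps of this class, a median shift of +0.7 kcal/mol is found, and a span of +0.3 kcal/mol to +1.2 kcal/mol for eight of ten; this step belongs to those counted and lies within that span. Turning to a further step of this class, the barrier in the conductor-like model of toluene is estimated as the one in the gas phase plus 0.7 kcal/mol; the margin on that is 0.5 kcal/mol, the span's greatest distance from the median; the margin is as wide as the shift scatters in the class and says nothing of a model's accuracy; at 0.5 kcal/mol the margin is over half of the median's 0.7 kcal/mol: the rule says which way the barrier shifts rather than how far. Taking this step as the case, 15.0 kcal/mol plus 0.7 kcal/mol is 15.7 kcal/mol, while the conductor-like model of toluene gives 15.6 kcal/mol, and that leaves 0.1 kcal/mol, inside the margin; without the 0.7 kcal/mol of the rule the gap is 0.6 kcal/mol.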